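A: Take `CCC[C:2]1=[CH:5][C:9](=O)[C@@H:7]1C>>CCC/[C:2]([CH:5]=[C:9]=O)=[CH:7]/C`, keep every atom of it, and replace the propyl group on C2 by pentafluorophenyl, which gives `C[C@@H]1C(=O)C=C1c1c(F)c(F)c(F)c(F)c1F`: what does that one change do to the barrier?

B: Before any number, where does the group stand relative to the reacting atoms?

A: The ring as drawn has four atoms. One bond breaks, C9-C7, and the ring opens to `C/[CH:7]=[C:2](\[CH:5]=[C:9]=O)CCC` in the propyl member and to `C/[CH:7]=[C:2](\[CH:5]=[C:9]=O)c1c(F)c(F)c(F)c(F)c1F` in the pentafluorophenyl member. The new chain runs through C7, C2, C5 and C9, with the oxygen still on C9 and the methyl group still on C7. C2-C7 rises to a double bond, C9-C5 rises to a double bond, and C5-C2 drops to a single bond.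

B: And the group?

A: It stands on C2. C2 is bonded to C7, and C7 loses a bond. The varied group is therefore next to an atom of the breaking bond, and that is the only place where the two reactions differ.

B: Then two things are open. Does the barrier move at all, and what do the two transition states look like? Energies to begin with.

A: For the energies, the setting, unless another is named: electronic energy, ωB97M-V/def2-TZVP//B3LYP-D3(BJ)/def2-SVP, the gas phase; a barrier is measured from the reactant at its lowest located minimum. In the calculation, from the pentafluorophenyl member to the propyl member the barrier in electronic energy above the reactant at its lowest located minimum at ωB97M-V/def2-TZVP//B3LYP-D3(BJ)/def2-SVP in the gas phase goes down by 1.4 kcal/mol, from 33.7 kcal/mol to 32.3 kcal/mol.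

B: Which bond do we ask about first, given where the group sits?

A: C9-C7, the one that breaks.

B: What charge sits on its two atoms, C9 and C7, at the saddle point?

A: Charges are IAO charges and bond orders are Wiberg bond orders in the IAO basis, at B3LYP-D3(BJ)/def2-SVP. On these two atoms, the two members are about the same in the charge on C9 and the charge on C7, all at the transition state.

B: Where along the path does each transition state stand?

A: Here the two get a verdict each: the transition state of the pentafluorophenyl member is late, and the transition state of the propyl member is central.

B: And where does the step end, once the ring is open?

A: At the product, the reaction energy in electronic energy between the reactant and the product, each at its lowest located minimum at ωB97M-V/def2-TZVP//B3LYP-D3(BJ)/def2-SVP in the gas phase for the pentafluorophenyl member, 1.3 kcal/mol, and that for the propyl member, 1.7 kcal/mol, are about the same.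

B: What do the barriers look like with the energies taken at the level of the geometries?

A: There, the barrier in electronic energy above the reactant at its lowest located minimum at B3LYP-D3(BJ)/def2-SVP in the gas phase for the pentafluorophenyl member, 30.7 kcal/mol, is higher than that for the propyl member, 29.4 kcal/mol.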